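Which bonds have to be made and which have to be broken in `[BH3-:3][NH3+:8].N#Cc1ccc([C:9](C(F)(F)F)=[O:2])cc1>>[BH2:3][NH2:8].N#Cc1ccc([C@H:9](C(F)(F)F)[OH:2])cc1`?

As drawn, from left to right, this step is a transfer of two hydrogens from an amine borane to a carbonyl group.

Two bonds have to be made, H8-O2 and H3-C9, and two have to be broken, H8-N8 and B3-H3. Take the amine borane on the left. B3 and N8 are joined by a single bond, and each of them carries three hydrogens: H3 is one of those on B3, and H8 is one of those on N8. H3 and H8 therefore start on neighbouring atoms. As drawn, B3 bears a formal negative charge and N8 a formal positive one.

The second molecule is a ketone. Its carbonyl carbon, C9, is joined to O2 by a double bond. C9 also bears a trifluoromethyl group and a benzene ring, and that ring carries a cyano group in the position opposite C9.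

Now read the right-hand side. H3 passes from B3 to C9, and H8 passes from N8 to O2. C9-O2 drops to a single bond, and O2 becomes the oxygen of a hydroxyl group. C9 has four different substituents in the product: the former H3, O2, the trifluoromethyl group and the ring, and one configuration is drawn at that centre. In the other product, B3 and N8 each carry two hydrogens and neither bears a formal charge.

The zero of every barrier is the separated molecules; every structure stays as optimised in the gas phase; a solvent model changes the energy alone; the barriers told here are electronic energies, all at B3LYP-D3(BJ)/def2-SVP. This step has a barrier of 2.7 kcal/mol in a conductor-like polarizable continuum model of acetonitrile and one of 4.3 kcal/mol in the SMD (solvation model based on density) continuum model of acetonitrile, and the shift is +1.6 kcal/mol. Taking the 292 counted steps of the class together, eight of ten shifts lie from +1.1 kcal/mol to +1.6 kcal/mol, around a median of +1.4 kcal/mol; this step is one of the counted; it lies at the upper edge of that span. As for a further step of this class, the barrier in the SMD model of acetonitrile is estimated as the one in the conductor-like model of acetonitrile plus 1.4 kcal/mol; the margin on that is 0.3 kcal/mol, the span's greatest distance from the median; the margin takes up the spread of the shift: how near a continuum model comes to a real solvent is another matter. With this step's own numbers the rule reads 2.7 kcal/mol plus 1.4 kcal/mol, or 4.1 kcal/mol, beside 4.3 kcal/mol computed in the SMD model of acetonitrile, a distance of 0.2 kcal/mol, inside the margin; the barrier in the conductor-like model of acetonitrile, left as it is, lies 1.6 kcal/mol from the value computed in the SMD model of acetonitrile.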